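`COC[C@@H:1](C(C)C)[C:8](=O)[N:9]=[N+:3]=[N-:6]>>COC[C@@H:1](C(C)C)[N:9]=[C:8]=O.[N:3]#[N:6]`

`CC(C)[C@H:1](C(C)(C)C)[C:8](=O)[N:9]=[N+:3]=[N-:6]>>CC(C)[C@H:1](C(C)(C)C)[N:9]=[C:8]=O.[N:3]#[N:6]`

One class holds both reactions shown: taken from left to right as drawn, either one is a Curtius rearrangement.

Both reactions share one reacting skeleton. On the left-hand side of each stands one molecule, an acyl azide: the carbonyl carbon C8 is bonded to C1 and to N9, and N9, N3 and N6 make up the azide chain. In both members C1 also carries an isopropyl group and a hydrogen. On the right-hand side of each stand two molecules, an isocyanate and dinitrogen. The new bond of the right-hand side is C1-N9, which forms. C1-C8 breaks, and N9-N3 breaks. C8-N9 rises to a double bond. N3-N6 is drawn as a double bond on the left-hand side and as a triple bond on the right-hand side. The one group changed from one member to the other is the substituent on C1: a methoxymethyl group in the methoxymethyl member, a tert-butyl group in the tert-butyl member. On both sides of each reaction this group sits on C1, itself an atom whose bonds change. On the left-hand side its neighbour on C1 is C8, and on the right-hand side that neighbour is N9, in the isocyanate.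

Neither the kind of energy nor the level changes: each number is an electronic reaction energy at B3LYP-D3(BJ)/def2-SVP; which member has the lower, that is the more negative, reaction energy is said only for differences above 1.0 kcal/mol; one definition serves both members: right-hand side less left-hand side, taken between the separate, relaxed molecules of the two sides; the structures of reactants and products were optimised once, in the gas phase, and both media use them.

In the gas phase the methoxymethyl member shows a reaction energy of -45.5 kcal/mol, the tert-butyl member one of -46.1 kcal/mol; with a difference of 0.6 kcal/mol no lower member is named.

The reaction energies in a conductor-like polarizable continuum model of acetonitrile are -44.7 kcal/mol (the methoxymethyl member) and -45.9 kcal/mol (the tert-butyl member); the tert-butyl member's reaction energy is the lower of the two, by 1.2 kcal/mol.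

The tert-butyl member's reaction energy less the methoxymethyl member's equals the energy of an exchange on paper, in which the tert-butyl member's reaction runs forwards and the methoxymethyl member's backwards.

As the medium changes, the methoxymethyl member's reaction energy shifts by +0.8 kcal/mol, the tert-butyl member's by +0.2 kcal/mol; with its sign, the difference is -0.6 kcal/mol before and -1.2 kcal/mol after the change, 0.6 kcal/mol apart.

For this class the count runs over 297 pairs, which draw on 203 reactions: a reaction energy shifts by 0.6 kcal/mol in the median, a difference by 0.4 kcal/mol (sizes only); eight in ten differences change by 0.9 kcal/mol at most; 148 pairs can be ranked in the gas phase, and in the conductor-like model of acetonitrile the ranking is unchanged in 124, reversed in none and lost, as too close, in 24; this pair is one of the pairs counted for the class.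

If a further pair from the class is to be judged, estimate the difference in the conductor-like model of acetonitrile by the one in the gas phase; eight times out of ten the two lie within 0.9 kcal/mol; the lower member stays the lower in 124 of 148 pairs that can be ranked; single reaction energies are shifted more, but less than twice as much: 0.6 kcal/mol against 0.4 kcal/mol in the median; the accuracy of the continuum model is not what these counts test.

This pair: a change of 0.6 kcal/mol in the difference, within the 0.9 kcal/mol that covers eight pairs in ten; no ranking can be given in the gas phase; in the conductor-like model of acetonitrile the tert-butyl member is the lower.

How often such an estimate holds was counted on some computed cases of the class; for further cases it may hold less often.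

With the geometries unchanged, a better level, ωB97M-V/def2-TZVP, gives gas-phase reaction energies of -54.4 kcal/mol for the methoxymethyl member and -55.0 kcal/mol for the tert-butyl member.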